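`Fc1ccccc1[C:3]1=[CH:1][CH2:5][C:2](=[O:8])[CH2:9]1`

Start with the ketone carbon C2. It carries the oxygen O8 and stands between two methylene groups, C5 and C9. C5 is joined to C1, a ring carbon with one hydrogen, and C9 is joined to C3, which bears an ortho-fluorophenyl group. C1 and C3 share the ring's one carbon-carbon double bond, so C1, C2, C3, C5 and C9 make a five-membered ring with the ketone opposite that double bond.

The step as drawn is `Fc1ccccc1[C:3]1=[CH:1][CH2:5][C:2](=[O:8])[CH2:9]1>>[O+:8]#[C-:2].Fc1ccccc1[C:3]([CH:1]=[CH2:5])=[CH2:9]`. Read the two sides against each other. On the left stands one molecule, `[O:8]=[C:2]1[CH2:5][CH:1]=[C:3](c2ccccc2F)[CH2:9]1`. On the right stand two: `[C-:2]#[O+:8]`, which is carbon monoxide, and the open-chain diene `[CH2:5]=[CH:1][C:3](=[CH2:9])c1ccccc1F`. Every ring carbon but C2 ends up in the diene, and C2 leaves with O8. So C2 has to come away from both of its methylene neighbours: C5-C2 breaks and C9-C2 breaks in the same step.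

The carbon skeleton then has two free ends to deal with. C5 starts with single bonds alone, and in the diene C5-C1 rises to a double bond, which makes C5 a methylene end. C9 goes the same way on the other side, as C3-C9 rises to a double bond. That leaves C1-C3, the ring's double bond, which drops to a single bond and becomes the middle link of the diene, with the aryl group still on C3. In the other product C2-O8 rises to a triple bond as drawn, with a formal minus charge on carbon and a formal plus charge on oxygen. The aryl ring and its fluorine carry no bond that changes. Six bonds change across this one step.

Each number in a solvent rests on single points at the gas-phase geometries, in electronic energy at B3LYP-D3(BJ)/def2-SVP, and is set against the gas phase; the barrier is counted from the minimum at the reactant end of the path; up to 0.5 kcal/mol counts as about the same. The calculation gives this step a barrier of 55.6 kcal/mol in the gas phase. The conductor-like model raises the barrier by 1.9 kcal/mol in acetonitrile and raises it by 1.1 kcal/mol in toluene. SMD raises the barrier by 3.7 kcal/mol in acetonitrile and raises it by 3.1 kcal/mol in toluene. Between the conductor-like model and SMD the barrier differs most for toluene: by 2.0 kcal/mol, SMD's being the higher. By charge is meant the IAO charge. The labelled atoms are the ring carbons C1, C2, C3, C5 and C9 and the oxygen O8; at them C5-C2 and C9-C2 break, C5-C1 and C3-C9 rise to double bonds, C1-C3 drops to a single bond, and C2-O8 rises to a triple bond. At the transition state the labelled atoms bear 0.42 e less charge, signs aside, than at the reactant end of the path. In every 100 steps computed alike whose labelled atoms bear over 0.10 e less charge, signs aside, at the transition state, acetonitrile in the conductor-like model lowers the barrier in 31, raises it in 32 and leaves it about the same in 37: this step belongs to the 32 with the higher barrier; in SMD acetonitrile raises this step's barrier.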